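The case begins with this drawing: `c1ccc(-c2cn3c(n2)nc(-c2ccccc2)[n:3][c:7]3[NH:1][C:6]([CH3:2])=[O:4])cc1` From the terminal phenyl ring the eye passes to the imidazole ring that carries it, then across the shared bond into a fused triazine ring, which bears a second phenyl ring on the carbon beside N3. Beyond N3 stands C7, a ring carbon bonded to the bridgehead nitrogen, and C7 carries the exocyclic nitrogen N1. N1 holds H1 and the acetyl carbon C6, and C6 in turn holds O4 and the methyl carbon C2. The bond C6-N1 is the moving part, and the acetyl group turns about it against the ring system. No bond forms or breaks: this is a rotation around the bond from carbon to nitrogen in an N-aryl amide. C7 and H1 trade places: C7 is on the side of O4 in the starting form, H1 in the final form. The source of energies and geometries is a neural network potential named OrbMol v2.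

The forecaster took C6-N1 for the partial double bond of a secondary amide and read the motion as a cis-trans isomerisation, from the usual trans amide to a less favoured cis form with the fused ring beside the methyl C2. The forecaster judged the electron-poor fused ring a rival to the carbonyl for the lone pair of N1, which weakened the axis, and reasoned that at the saddle the same lone pair could still spill into the ring; both effects, in that view, pulled the barrier below that of a simple alkyl amide. Against this the forecaster counted an especially stable start, with O4 leaning toward the acidic imidazole ring hydrogen next to the bridgehead nitrogen, H1 beside N3 and the whole unit lying flat, and losing that contact added a little to the climb. For the end, the forecaster pictured C2 pressing on the ring, the oxygen-hydrogen contact gone and the dipoles aligned less well, with some twisting of the ring relieving part of the strain and the end still lying above the start. At the saddle the forecaster saw the axis turn almost into a single bond between a trigonal carbon and a pyramidalising nitrogen, and lengthen accordingly.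

The calculation then gave its own account. Gas-phase electronic energy is meant, counted from the starting form. The saddle point presents a barrier of 7.0 kcal/mol and a barrier of 11.6 kcal/mol for the way back. The path was traced from a single starting conformer. The end lies 4.6 kcal/mol below the start. On the barrier the forecaster said 16.0 kcal/mol, which is 9.0 kcal/mol too high. The guess of 6.0 kcal/mol for end minus start turned out 10.6 kcal/mol too high.

The geometry traces the turn atom by atom. The dihedral angle O4-C6-N1-H1 goes from about -175° through 90° at the top of the barrier to about 0°. The torsion angle O4-C6-N1-C7 goes from about 5° through -65° at the top of the barrier to about -175°. The axis and the atoms around it give the remaining figures. In the starting form C6-N1 is 1.41 Å, at the top of the barrier 1.46 Å, in the final form 1.41 Å. The guess for the axis at the transition state, 1.44 Å, ended up 0.02 Å too short. In the starting form the angle sum at N1 is 360°, at the top of the barrier about 355°, in the final form 360°. Just one of the two paths over the top was computed. The ring side and the methyl side of the amide carry their own readings. The departure from flat about N1-C7 reads about 20° at the top of the barrier, against about 15° in the starting form and about 5° in the final form. In the starting form C6-C2 is 1.51 Å, at the top of the barrier 1.49 Å, in the final form 1.50 Å. A last note concerns the origin of these figures. The potential imitates ωB97M-V/def2-TZVPD.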